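Let us put the molecule on the board and look at it before we move anything: `CO[C:7](=O)[C@@:2]1(C)[CH:6]=[CH:9][C:8](Br)=[CH:1]1`. We have a five-membered ring. C2 carries two groups, the ester group through its carbon C7 and a methyl group. The ring neighbours of C2 are C1 and C6. C1 bears one hydrogen and is double-bonded to C8, and C8 carries the bromine. C6 also bears one hydrogen and is double-bonded to C9, and C9 closes the ring to C8. The ester group can move from C2 to either neighbour, and there we have the fork.

One path, the shift towards the group, takes C7 to C1, the carbon bonded to the bromine-bearing C8: `CO[C:7](=O)[C@@:2]1(C)[CH:6]=[CH:9][C:8](Br)=[CH:1]1>>CO[C:7](=O)[C@H:1]1[C:2](C)=[CH:6][CH:9]=[C:8]1Br`. Here C7-C1 forms and C7-C2 breaks in the same step. In the drawn product C2-C6 rises to a double bond and C8-C9 rises to a double bond, while C1-C8 and C9-C6 each drop to a single bond. The other path, the shift to the remote carbon, takes C7 to C6: `CO[C:7](=O)[C@@:2]1(C)[CH:6]=[CH:9][C:8](Br)=[CH:1]1>>CO[C:7](=O)[C@@H:6]1[C:2](C)=[CH:1][C:8](Br)=[CH:9]1`. Now C7-C6 forms and C7-C2 breaks. As drawn, C2-C1 and C9-C8 each rise to a double bond, while C6-C9 and C8-C1 each drop to a single bond. Both products keep the methyl group on C2 and the bromine on C8, and C1 now bears the ester group in one product and C6 bears it in the other.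

From the structures alone, one would expect the methyl group to play no part in telling the paths apart, and the bromine should be what does. The forecaster pictured the migrating ester carbon as the electrophilic partner and the ring carbons as a delocalised cation. It reasoned that the charge would gather on the two termini and on the central carbon of the array. For the shift to C6 the forecaster reasoned that C8 would be that central carbon, and that the bromine lone pairs could donate into it directly. For the shift to C1 the forecaster reasoned that C8 would be a nodal position, and that the bromine would only withdraw from the neighbouring terminus C1. The forecaster expected that the shift to the remote carbon would have the lower barrier.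

Unless the sentence names something else, read every energy as electronic energy at ωB97M-V/def2-TZVP on geometries from B3LYP-D3(BJ)/def2-SVP in the gas phase and every barrier as measured from the reactant at its lowest located minimum. The blind forecast that the shift to the remote carbon path would have the lower barrier does not hold: the barrier in electronic energy above the reactant at its lowest located minimum at ωB97M-V/def2-TZVP//B3LYP-D3(BJ)/def2-SVP in the gas phase on the shift to the remote carbon path, 30.9 kcal/mol, and that on the shift towards the group path, 30.8 kcal/mol, are about the same.

Now we look at the two transition states and the bonds that change there. The bond orders are of Wiberg's kind, in the IAO basis, at B3LYP-D3(BJ)/def2-SVP. The new bond to C7 and the old bond to C7 are the pair to compare on each path. C7-C1 at the transition state of the shift towards the group path, 1.87 Å, and C7-C2, 1.88 Å, are about the same. On the other path we take the same kind of pair. C7-C6 at the transition state of the shift to the remote carbon path, 1.91 Å, and C7-C2, 1.91 Å, are about the same.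

Next we ask where each transition state sits along its path. The transition state is central in both paths. Side by side, the two paths are about the same in the mean share of their change in bond order that the two forming and breaking bonds have made and the synchronicity, all at the transition state.

Where does that leave the fork? The barrier in electronic energy above the reactant at its lowest located minimum at ωB97M-V/def2-TZVP//B3LYP-D3(BJ)/def2-SVP in the gas phase of the shift towards the group path and that of the shift to the remote carbon path lie 0.1 kcal/mol apart, which counts as about the same. For the fork as a whole, the shift towards the group path and the shift to the remote carbon path lie too close to name a winner.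

We turn now to the two products we drew at the start. The reaction energy in electronic energy between the reactant and the product, each at its lowest located minimum at ωB97M-V/def2-TZVP//B3LYP-D3(BJ)/def2-SVP in the gas phase on the shift to the remote carbon path, -3.3 kcal/mol, and that on the shift towards the group path, -3.0 kcal/mol, are about the same. One more pair of values stays on the board, for the same two barriers. The barrier in electronic energy above the reactant at its lowest located minimum at B3LYP-D3(BJ)/def2-SVP in the gas phase on the shift to the remote carbon path, 28.2 kcal/mol, and that on the shift towards the group path, 28.1 kcal/mol, are about the same.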